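How high a barrier separates the cyclohexyl radical from the methylene end of this alkene? Let us put the reaction on the board: `O(C(C(C[C:3](C(=O)OCC)=[CH2:6])=O)=O)CC.C1C[CH:9]CCC1>>O(C(=O)C(C[C:3](C(OCC)=O)[CH2:6][CH:9]1CCCCC1)=O)CC`.

As drawn, the step is an addition of a carbon radical to the methylene carbon of an alkene that bears a carbonyl group.

We begin by reading the drawing. C6-C9 forms, and it is the one new bond. C6-C3 drops to a single bond. As drawn, no bond breaks outright.

Now the neighbours of the reacting atoms. C6 carries two hydrogens and C3 as its only carbon neighbour. C3 carries an ethyl ester group and a methylene group, and that methylene group is joined to a ketone carbonyl, which bears a second ethyl ester group. The radical's ring has six carbons, and C9 is the ring carbon with the unpaired electron. In the product as drawn, the radical centre is C3.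

This leaves us with some open questions. How far apart are C6 and C9 at the transition state? How much has the double bond stretched there? The optimised saddle point shows C6-C9 of length 2.39 Å in the transition structure and C6-C3 measuring 1.35 Å at the saddle point. We write the two other pictures of the double bond beside it, with C6-C3 of length 1.33 Å at the path's start and C6-C3 measuring 1.49 Å at the product end of the path. The new bond, for its part, appears with C6-C9 at 1.54 Å at the product end.

Now we turn to energy: barriers start from the complex of both partners, as gas-phase electronic energy. Geometries and energies were computed with a neural network potential, OrbMol v2.

So how high is the climb to that saddle point? The calculation finds a barrier that comes to 3.3 kcal/mol. And where does the step finish? For the step as a whole we write down a reaction energy of -32.6 kcal/mol from one end of the path to the other. Only one starting arrangement and conformer of the partners was followed. The potential approximates ωB97M-V in def2-TZVPD.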